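`C[n:2]1[n:7][n:8][c:5](-c2ccc(C3CC3)o2)[n:4]1`

A methyl group sits on N2, and a furan ring sits on C5, joined through a ring carbon beside its oxygen; the other carbon beside that oxygen bears a cyclopropyl group. The reaction as drawn is `C[n:2]1[n:7][n:8][c:5](-c2ccc(C3CC3)o2)[n:4]1>>C[N-:2][N+:4]#[C:5]c1ccc(C2CC2)o1.[N:7]#[N:8]`. The step drawn here, read from left to right, is a loss of dinitrogen from a 2-substituted tetrazole to a nitrile imine.

What is each molecule? The left side holds a single molecule, `C[n:2]1[n:7][n:8][c:5](-c2ccc(C3CC3)o2)[n:4]1`, whose five-membered ring consists of four nitrogen atoms and one carbon atom. The right side holds two molecules. One is `C[N-][N+]#Cc1ccc(C2CC2)o1`, an open molecule with the five-membered nitrogen ring gone. The other is `[N:7]#[N:8]`, dinitrogen, made up of N7 and N8.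

Which bonds are gone? C5-N8 breaks, and N2-N7 breaks. These are the two ring bonds that tie the pair N7 and N8 to the rest of the ring; with both gone, the ring is open and that pair stands as a molecule of its own.

Which bonds are new? None joins two atoms that stood apart on the left. The drawing changes at links already present: N7-N8 is a triple bond on the right, and C5-N4 is a triple bond there too.

Where do formal charges appear? The left side has none. On the right, N4 bears a positive formal charge and N2 a negative one, and the nitrile imine as a whole is neutral.

In this class one molecule becomes two; both reaction energies are taken between the separate, relaxed molecules of the two sides, the reactant side's energy being taken off the product side's; a single level serves throughout, B3LYP-D3(BJ)/def2-SVP in the gas phase, for geometries and harmonic frequencies too. This step's reaction energy is 23.8 kcal/mol in electronic energy and 18.5 kcal/mol with zero-point energy: a correction of -5.3 kcal/mol. Zero-point energy is what vibrations hold even at absolute zero; where one molecule splits, some of its vibrations turn into translation and rotation of the two parts, which takes from the product side's zero-point energy. Whatever the class, over 8,144 computed steps in which one molecule becomes two, the largest with 24 non-hydrogen atoms, -3.8 kcal/mol is the median correction, and from -5.0 kcal/mol to -2.4 kcal/mol lie four in five; for any such step of a class not counted here: take 3.8 kcal/mol off its electronic reaction energy; margin 1.4 kcal/mol. Among 274 counted steps of this class the median correction is -5.2 kcal/mol; -5.4 kcal/mol to -4.8 kcal/mol holds four in five; this step's own correction lies inside that range. The reaction energy with zero-point energy of a further step of this class is estimated by its electronic reaction energy less 5.2 kcal/mol, the margin being 0.4 kcal/mol (how far that range reaches from its median); such a margin covers the correction alone and says nothing of how accurate either reaction energy is. On this step the coarser rule gives 20.0 kcal/mol against 18.5 kcal/mol computed: 1.5 kcal/mol apart, outside the coarser rule's margin of 1.4 kcal/mol. By the class's median, 23.8 kcal/mol less 5.2 kcal/mol, the estimate for this step is 18.6 kcal/mol: a gap of 0.1 kcal/mol to the computed 18.5 kcal/mol, inside the class's margin of 0.4 kcal/mol; on this step the class's rule is the closer of the two.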